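`CC(C)C[C:5](=[O:9])[SiH3:1]`

Student: What changes between the two sides of this step?

Tutor: Begin with the groups at the reacting atoms. C5 carries a methylene group, and that methylene leads on to a carbon bearing two methyl groups. C5 also holds a double bond to O9 and a single bond to Si1, and Si1 bears three hydrogens. Drawn in full, the step is `CC(C)C[C:5](=[O:9])[SiH3:1]>>CC(C)C[C:5][O:9][SiH3:1]`. The step drawn here, read from left to right, is a 1,2-shift of silicon from carbon to oxygen in an acylsilane. The molecule on the left is the acylsilane, with three neighbours on C5. The molecule on the right is a carbene: C5 has two neighbours, the methylene group and O9, and carries no hydrogen. O9 now links C5 and Si1. Si1-O9 is the new bond. Si1-C5 breaks, and silicon passes from C5 to O9. C5-O9 drops to a single bond. The energies are electronic, in the gas phase; reaction energies are differences between the reactant and the product, each at its lowest located minimum; the two levels differ in how the energy is computed, not in the structures: the geometries are those of B3LYP-D3(BJ)/def2-SVP. This step's reaction energy is 27.1 kcal/mol at M06-2X/def2-TZVP and 27.7 kcal/mol at ωB97M-V/def2-TZVP: a shift of +0.6 kcal/mol. Among the 105 steps counted for this class, the median shift is +0.6 kcal/mol and eight of ten fall between +0.3 kcal/mol and +0.8 kcal/mol; among those counted, this step lies inside that span. For a further step of this class, add 0.6 kcal/mol to its reaction energy at M06-2X/def2-TZVP to estimate the one at ωB97M-V/def2-TZVP, allowing 0.3 kcal/mol, that span's farthest reach from its median; that margin is on the change of level alone. On this step 27.1 kcal/mol plus 0.6 kcal/mol gives 27.7 kcal/mol, which is the value computed at ωB97M-V/def2-TZVP to the tenth.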